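Start with the groups you can read off the reaction as drawn, `CCC[C@H:4]([C:7]#[CH:3])[O:8][S:1]C>>CCC[CH:4]=[C:7]=[CH:3][S@@:1](C)=[O:8]`. The step drawn here, read from left to right, is a [2,3]-sigmatropic rearrangement of a propargylic sulfenate to an allenyl sulfoxide.

What sits at the reacting atoms in the reactant? C4 carries a hydrogen, a propyl chain, the oxygen O8 and the alkyne carbon C7, and the drawing gives C4 a defined configuration. C7 is the inner carbon of the triple bond and is joined to C4 and C3 alone. C3 is the terminal carbon of the alkyne and bears one hydrogen. O8 links C4 to the sulfur S1, and S1 carries a methyl group. Trace the chain S1, O8, C4, C7, C3 and you see that its two ends are the sulfur and the alkyne terminus.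

Which bonds change? Between those two ends, C3-S1 forms, and C4-O8 breaks. Three further bonds change their order: C7-C4 rises to a double bond, O8-S1 rises to a double bond, and C3-C7 goes from a triple bond to a double bond.

What does each reacting atom bear in the product? C4 has its hydrogen and propyl chain, C3 has its hydrogen and now bears S1, and C7 is the central carbon of the allene, with a double bond to each neighbour. S1 bears the methyl group, C3 and O8, and the drawn configuration now stands at S1.

And the saddle point? There the reacting atoms C3, C7, C4, O8 and S1 form a ring of five atoms.

Both barriers are electronic energies in the gas phase, counted from the reactant at its lowest located minimum, on geometries from B3LYP-D3(BJ)/def2-SVP. This step's barrier is 21.4 kcal/mol at B3LYP-D3(BJ)/def2-SVP and 16.6 kcal/mol at B3LYP-D3(BJ)/def2-TZVP: it moves by -4.8 kcal/mol. In its class, 42 steps computed alike, the same change comes to -5.3 kcal/mol in the median and to between -6.0 kcal/mol and -4.3 kcal/mol in eight of ten: this step lies inside that span. A next step of this class computed alike: its barrier at B3LYP-D3(BJ)/def2-SVP plus the class's median, give or take 1.0 kcal/mol, is what to expect at B3LYP-D3(BJ)/def2-TZVP: it held in eight of ten or more of these steps. This step's own sum, 16.1 kcal/mol, misses its barrier at B3LYP-D3(BJ)/def2-TZVP by 0.5 kcal/mol: within the allowance; without the median added the miss is 4.8 kcal/mol; this step is itself among the 42 steps counted.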